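I begin at the bond between a carbonyl carbon and its nitrogen. I draw `c1([C@H]2N(c3c(OC)cccc3)C(CS2)=O)cc[cH:5][c:4]([C:3]([N:6]([CH2:7]C=C)[CH2:1]C=C)=[O:2])c1`, molecule A. C3 carries O2 and the benzene carbon C4. N6 carries an allyl group at C1 and another at C7. Next comes `[CH2:13]([N:12]([CH2:15][c:9]1nccc[cH:11]1)[C:14]([CH2:10]Oc1ccc(cc1)C)=[O:8])C`, molecule B. C14 carries O8 and the methylene carbon C10. N12 carries an ethyl group at C13 and a methylene at C15, and C15 leads to a pyridine ring. In each the step is a rotation about the bond from carbon to nitrogen of a tertiary amide. I see the same core in both: a carbonyl carbon, a nitrogen, and methylene carbons on that nitrogen. Behind both geometries and energies stands the neural network potential OrbMol v2. At the carbonyl, molecule A has a benzene ring, and molecule B has a methylene bearing an oxygen on a methylphenyl ring. On nitrogen, molecule A has the same allyl group twice, and molecule B has unlike groups. Molecule A also carries a sulfur-containing ring on its benzene ring. These molecules differ in more than the groups next to the axis.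

I take molecule A. Which arm guards the oxygen? The side of O2 of molecule A is held by C1 in the form it leaves and by C7 in the form it reaches. I follow the torsions. In the form it leaves the dihedral angle O2-C3-N6-C1 of molecule A is about 0°, at the transition state 63°, in the form it reaches about 155°. The torsion O2-C3-N6-C7 of molecule A goes from about -160° in the form it leaves to -66° in the transition structure and to about 0° in the form it reaches. At the saddle point C1 and C7 of molecule A straddle the carbonyl plane and lean toward O2. How far does the axis stretch? C3-N6 of molecule A goes from 1.36 Å in the form it leaves to 1.43 Å at the transition state and to 1.37 Å in the form it reaches. What does the nitrogen do? The sum of the three bond angles at N6 of molecule A moves from 358° through about 340° in the transition state to 356°. I look at the neighbours. In the form it leaves C3-O2 of molecule A is 1.22 Å, at the saddle point 1.21 Å, in the form it reaches 1.22 Å. At the transition state C3-C4 of molecule A comes to 1.49 Å; it is 1.50 Å in the form it leaves and 1.50 Å in the form it reaches. Is the ring a bystander? C3-C4 of molecule A turns as well on the way, and the twist about C3-C4 (zero when flat) of molecule A moves from about 35° through about 0° at the saddle to about 50°. What does the turn cost? Values are gas-phase electronic energy, measured from the first minimum. I find a barrier of 14.6 kcal/mol for molecule A. One starting conformer of each molecule was followed. The end minus the start of molecule A is 0.6 kcal/mol, too little to call one the lower. The potential was built to copy ωB97M-V in def2-TZVPD.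

Now molecule B. Which group stands on the oxygen side? C13 and C15 of molecule B trade places: C13 is on the side of O8 in the form it leaves, C15 in the form it reaches. I trace the angles again. At the transition state the torsion angle O8-C14-N12-C13 of molecule B comes to 67°; it is about 0° in the form it leaves and about 165° in the form it reaches. The torsion angle O8-C14-N12-C15 of molecule B is about 165° in the form it leaves, -75° in the transition structure and about -5° in the form it reaches. At the saddle point C13 and C15 of molecule B straddle the carbonyl plane and lean toward O8. Does this bond stretch too? In the form it leaves C14-N12 of molecule B is 1.36 Å, at the saddle point 1.42 Å, in the form it reaches 1.35 Å. And the nitrogen? The sum of the three bond angles at N12 of molecule B goes from 358° in the form it leaves to about 350° in the transition structure and to 359° in the form it reaches. I move outward from the axis atoms. C14-C10 of molecule B keeps the value 1.53 Å from start to end. C14-O8 of molecule B reads 1.21 Å in the transition state, against 1.22 Å in the form it leaves and 1.23 Å in the form it reaches. Does the pyridine arm stay still? A turn about C15-C9 of molecule B comes with the motion, and in the form it leaves the dihedral angle N12-C15-C9-C11 of molecule B is about -30°, at the saddle point -81°, in the form it reaches about -70°. What is the price here? I read a climb of 22.6 kcal/mol to the saddle point for molecule B. The step of molecule B ends 1.8 kcal/mol above its start. I also note a return barrier of molecule B of 20.8 kcal/mol. One saddle point was located in each molecule, and more may exist. I set the barriers side by side. From molecule A to molecule B the barrier goes up by 8.0 kcal/mol.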